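Which bonds have to be made and broken in `COC(=O)[C:3]1=[C:5](c2ccoc2)[C@H:1]2O[C@@H:4]1[CH:7]=[CH:9]2>>COC(=O)[c:3]1[c:5](-c2ccoc2)[cH:1]o[cH:4]1.[CH:9]#[CH:7]`? The step drawn here, read from left to right, is a retro-Diels-Alder loss of an alkyne from a 7-oxanorbornadiene to a furan. Two bonds break, C1-C9 and C4-C7, and no new link between two atoms has to be made: every other change is a change of bond order between atoms that are already joined.

What are you looking at on the left? The reactant is a bicycle, a six-membered carbon ring spanned by a single oxygen bridge. Read round that ring and you meet C1, C5, C3, C4, C7 and C9 in turn. The oxygen links C1 to C4, the two bridgeheads, and each of them carries one hydrogen. The ring holds two carbon-carbon double bonds, C5-C3 and C7-C9. C3 carries the methyl ester group. C5 carries a furan ring, joined through a ring carbon that has no bond to the ring oxygen. C7 and C9 carry one hydrogen each and no substituent.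

Which of the two double bonds leaves the ring? The unsubstituted one: C9 is cut from C1, and C7 is cut from C4.

What happens to the bonds that stay? C1-C5 rises to a double bond, and C3-C4 rises to a double bond. C5-C3 drops to a single bond. C7-C9 rises to a triple bond.

What do you have on the right? Two molecules. What is new in the larger one is a five-membered furan ring that contains the former bridge oxygen. C1 and C4 flank that oxygen and bear one hydrogen each, C3 bears the ester group, and C5 bears the furan substituent. The other molecule is acetylene, made of C7 and C9 with their hydrogens.

B3LYP-D3(BJ)/def2-SVP for energies, geometries and harmonic frequencies alike, an ideal gas at 298.15 K and 1 atm; in this class one molecule passes through the saddle point, and barriers count from the reactant at its lowest located minimum. The Gibbs free energy of activation is the electronic barrier plus the changes in zero-point energy and thermal enthalpy, plus the entropy term, which is minus the temperature times the change in entropy. A correction of -4.1 kcal/mol leads from 39.4 kcal/mol in electronic energy to 35.3 kcal/mol in free energy. The entropy term alone comes to -1.4 kcal/mol: a single molecule keeps its translation and nearly all its rotation on the way to the saddle point. 196 reactions counted for the class: a median correction of -3.8 kcal/mol, four in five between -4.4 kcal/mol and -3.0 kcal/mol; here it lies inside that range. For a further reaction of the class: its electronic barrier less 3.8 kcal/mol, margin 0.8 kcal/mol: enough in at least four of five counted reactions. For this reaction the median correction gives 35.6 kcal/mol, the computed barrier 35.3 kcal/mol: a gap of 0.3 kcal/mol, inside the margin.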